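`CC(=O)OC[c:5]1[n:8][n:6][n:4](-c2ccccc2)[n:7]1`

On the ring carbon C5 sits a methylene group bearing the acetate ester through its oxygen, and on the ring nitrogen N4 sits a phenyl group; the reaction as drawn is `CC(=O)OC[c:5]1[n:8][n:6][n:4](-c2ccccc2)[n:7]1>>CC(=O)OC[C:5]#[N+:7][N-:4]c1ccccc1.[N:8]#[N:6]`. As drawn, from left to right, this step is a loss of dinitrogen from a 2,5-disubstituted tetrazole to a nitrile imine. The reactant's ring has five members, one carbon and four nitrogens, and carries no formal charge as drawn. Going round it, C5 is bonded to N8, N8 to N6, N6 to N4, N4 to N7, and N7 back to C5. N4 is the one ring nitrogen with a substituent; N6, N7 and N8 carry none. C5 and N4 are separated by one ring atom on one side, N7, and by two on the other, N8 and N6. Every atom of the ring stands at a bond that changes, while the phenyl group and the ester side chain keep all their bonds. Two bonds break, C5-N8 and N4-N6, and the ring opens at both. The pair N6 and N8 leaves as dinitrogen, with N6-N8 as its triple bond. New in the other product is the open chain of C5, N7 and N4: C5-N7 is a triple bond, N7 bears a positive formal charge, and N4 bears a negative formal charge beside its phenyl group. C5 now bears the methylene group and N7 alone. Both barriers are electronic energies in the gas phase, counted from the reactant at its lowest located minimum, on geometries from B3LYP-D3(BJ)/def2-SVP. Between B3LYP-D3(BJ)/def2-SVP and B3LYP-D3(BJ)/def2-TZVP this step's barrier moves by -3.6 kcal/mol: from 38.1 kcal/mol to 34.5 kcal/mol. Over 125 steps of the class, computed alike, that change has a median of -3.5 kcal/mol; its middle eight tenths run from -3.8 kcal/mol to -3.2 kcal/mol: this step lies inside that span. In eight of ten or more of these steps the class's median, added to the barrier at B3LYP-D3(BJ)/def2-SVP, gave the barrier at B3LYP-D3(BJ)/def2-TZVP to within 0.3 kcal/mol: on a next step of the class computed alike allow for that much. For this step the sum is 34.6 kcal/mol and the barrier at B3LYP-D3(BJ)/def2-TZVP 34.5 kcal/mol: 0.1 kcal/mol apart, within the allowance.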